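The forecaster could see the drawn structures, the bonds that change, the level and the medium, and it saw none of the calculation's numbers. The step it looked at is this one: `CC[CH:3]=[N+:2]=[N-:6].C1CC1[C:4]#[CH:7]>>CC[C@H:3]1[N:2]=[N:6][C:4](C2CC2)=[CH:7]1`.

The step drawn here, read from left to right, is a 1,3-dipolar cycloaddition of a diazo compound to an alkyne.

Partner A is `CC[CH:3]=[N+:2]=[N-:6]`, which bears N2, C3 and N6, and partner B is `[CH:7]#[C:4]C1CC1`, which bears C4 and C7.

What do the drawings themselves offer? C3 carries an ethyl group and one hydrogen, and it is joined to N2, which is joined to the terminal N6. N2 bears a formal plus charge and N6 a formal minus charge. On the other molecule C7 is the terminal alkyne carbon with its hydrogen, and C4 carries the cyclopropyl ring. In the product C3-C7 and N6-C4 have formed, so a ring of five atoms closes, made of C3, N2, N6, C4 and C7. C3-N2 drops to a single bond, C7-C4 drops from a triple to a double bond, and the three-membered ring stays on C4 as drawn.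

What lengths would one guess for the two new bonds? The forecaster reasoned that C3 was the nucleophilic end of the dipole. It reasoned that C7 was the more electrophilic end of the alkyne, which is probably mistaken, since the cyclopropyl group is a donor and tends to make C7 the more nucleophilic end. On the forecaster's premises, C3-C7 should be fairly developed at the transition state. The forecaster thought that N6 was the weaker partner. It assumed that the cyclopropyl group shielded C4. N6-C4 should therefore lag noticeably and stay the longer of the two.

How high would the climb be? The forecaster reasoned that the alkyne was not electron poor and would offer no strong frontier match. It reasoned that diazo compounds were reactive dipoles and that the alkyne would need to distort only modestly. The forecaster inferred its figure for the barrier above the complex from these points.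

What would the transition state look like? The forecaster expected a strongly exothermic step, since two sigma bonds would replace two pi bonds. It concluded that the transition state should come early, with both forming bonds still long.

Does the calculation find any stop along the way? The path has a single stage.

What do the new bonds measure at the saddle point? The optimised structure has C3-C7 at 2.23 Å at the transition state. The forecast of 2.20 Å for C3-C7 came out 0.03 Å too short, which counts as a hit.

The same structure places N6-C4 at 2.40 Å. The forecast of 2.60 Å for N6-C4 came out 0.20 Å too long.

The ring at the far end has C3-C7 at 1.49 Å at the product end of the path and N6-C4 at 1.44 Å.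

How far have the bonds come along the way? By bond order is meant the Wiberg bond order in the IAO basis, by charge the IAO charge, at B3LYP-D3(BJ)/def2-SVP. The new bonds stand as C3-C7 with a bond order of 0.30 at the transition state and N6-C4 with a bond order of 0.22. Among the bonds already present stand C3-N2 with a bond order of 1.31, C7-C4 with a bond order of 2.55 and N2-N6 with a bond order of 2.29. C3-C7 has made 29% of its change in bond order, and N6-C4 has made 20% of its change in bond order. On average the two forming bonds stand at 25% of their change in bond order. The blind forecast that the transition state would be early holds: the saddle point is early.

Now the energies. The setting, unless another is named: electronic energy with zero-point energy, ωB97M-V/def2-TZVP//B3LYP-D3(BJ)/def2-SVP, the gas phase, with a barrier measured from the complex of the two partners.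

What does it cost to bring the two partners into shape? The electronic distortion energy of partner A at B3LYP-D3(BJ)/def2-SVP in the gas phase, 14.6 kcal/mol, is larger than that of partner B, 8.5 kcal/mol. Against this stands an electronic interaction energy of -11.9 kcal/mol between the two distorted partners at the transition state at B3LYP-D3(BJ)/def2-SVP in the gas phase.

Where does the path end? The whole step comes to a reaction energy that comes to -51.6 kcal/mol in electronic energy with zero-point energy between the minima at the two ends of the path at ωB97M-V/def2-TZVP//B3LYP-D3(BJ)/def2-SVP in the gas phase.

How high is the pass itself? Keeping the structures of the saddle point and of the minima on both sides as B3LYP-D3(BJ)/def2-SVP gave them, the barrier in electronic energy with zero-point energy above the complex of the two partners in the gas phase is 15.9 kcal/mol at B3LYP-D3(BJ)/def2-SVP, 14.6 kcal/mol at B3LYP-D3(BJ)/6-31G(d), 18.3 kcal/mol at ωB97X-D/def2-SVP, 19.7 kcal/mol at ωB97X-D/def2-TZVP and 17.8 kcal/mol at ωB97M-V/def2-TZVP. The blind forecast of 15.0 kcal/mol for the barrier in electronic energy with zero-point energy above the complex of the two partners at ωB97M-V/def2-TZVP//B3LYP-D3(BJ)/def2-SVP in the gas phase came out 2.8 kcal/mol too low.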